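`CCOC(=O)N1CCC2(CC1)C[C:8](=[O:5])[C@@H](C)O2.[FeH2:6]<-1<-2(<-[P:2](C(C)C)(C(C)C)CC[NH:4]1CC[P:3]2(C(C)C)C(C)C)<-[C-]#[O+]`

Hydrides H6a and H6b sit next to Fe6, and in this step the iron dihydride complex meets a spirocyclic ketone: `CCOC(=O)N1CCC2(CC1)C[C:8](=[O:5])[C@@H](C)O2.[FeH2:6]<-1<-2(<-[P:2](C(C)C)(C(C)C)CC[NH:4]1CC[P:3]2(C(C)C)C(C)C)<-[C-]#[O+]>>CCOC(=O)N1CCC2(CC1)C[C@@H:8]([O-:5])[C@@H](C)O2.[FeH+:6]<-1<-2(<-[C-]#[O+])<-[P:3](C(C)C)(C(C)C)CC[NH:4]2CC[P:2]1(C(C)C)C(C)C`. In the starting complex Fe6 holds carbon monoxide and an amine pincer with two diisopropylphosphino arms. In the drawing an arrow marks a bond for which the ligand gives both electrons. Within the pincer, N4 carries H4, and ethylene links join N4 to P2 and to P3. The ketone carbon C8 carries O5 and lies in a five-membered ring; that ring also contains an oxygen, a carbon bearing a methyl group, and the spiro carbon it shares with a six-membered ring, whose nitrogen bears an ethoxycarbonyl group. A neural network potential named OrbMol v2 produced both geometries and energies. The two molecules form one complex at the start. In the drawing C8-H6a forms while Fe6-H6a breaks. The step is a hydride transfer from iron to a carbonyl carbon, which gives an ion pair. All three points were computed with paired spins, as a singlet.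

The forecaster saw the drawing, the kind of step, the method and a note on the starting form, and no number. The forecaster gave each of the hydrides H6a and H6b a strongly bond-weakening partner across the metal, and judged H6a very hydridic and ready to leave. Carbon monoxide was taken to withdraw some density from iron, with the electron-rich phosphine arms making up for it. H4 was expected to reach O5 by a hydrogen bond, which would preorganise the ketone in the starting complex and increasingly stabilise the developing alkoxide. C8 was read as a fairly electrophilic carbonyl carbon, drained by the strained five-membered ring and the ring oxygen, while the methyl group and spiro ring added only modest hindrance and the bulky isopropyl groups perhaps a little cost in the approach. The forecaster counted charge separation in the gas phase as costly, but it foresaw a tight pair, with the alkoxide staying on H4 and the cationic iron keeping the strongly donating H6b. From this it expected a low barrier and a slightly uphill final form, with little barrier for return. The saddle point was placed roughly central to slightly late, with the new bond from C8 to H6a still long and Fe6-H6a only somewhat stretched.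

OrbMol v2 aims to copy ωB97M-V/def2-TZVPD, and a small network taught at this level on like steps corrected its electronic energies. Zero-point energy is not part of the electronic energies, and a hydrogen moves in this step. Barriers count from the first minimum, as gas-phase electronic energy. The step passes over a 14.7 kcal/mol barrier. Only one starting conformer and arrangement of the partners was followed. The guess for the barrier, 9.0 kcal/mol, ended up 5.7 kcal/mol too low. Counted from the start, the final form is 11.0 kcal/mol higher. The path also has a return barrier of 3.7 kcal/mol. On end minus start the forecaster gave 3.5 kcal/mol, which is 7.5 kcal/mol too low. At the top of the barrier C8-H6a comes to 1.61 Å. For C8-H6a at the saddle point the guess came to 1.70 Å, 0.09 Å too long. Fe6-H6a is 1.69 Å at the top of the barrier. The guess for Fe6-H6a in the transition structure, 1.66 Å, proved 0.03 Å too short. At the top of the barrier O5···H4 comes to 1.91 Å, and N4-H4 measures 1.03 Å at the top of the barrier. O5-C8 is 1.25 Å at the top of the barrier. Fe6-H6b comes to 1.53 Å at the top of the barrier. Fe6-P3 is 2.22 Å at the top of the barrier, and Fe6-P2 stands at 2.19 Å at the top of the barrier. At the end H4 is still on N4 and holds O5, and the two ions lie together as a pair. At the end H6a still bridges to Fe6, a contact that is not drawn. Bond lengths at the start and the end are left out, as too few were checked.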